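The bonds to be made and broken can be read from the reaction as drawn: `O=[C:2]([CH:4]=[N+:8]=[N-:9])[CH2:1]F>>[N:9]#[N:8].O=[C:2]=[CH:4][CH2:1]F`.

As drawn, from left to right, this step is a Wolff rearrangement.

Which bonds are new on the product side, and which are gone? C1-C4 is the one new bond. Two bonds break: C1-C2 and C4-N8. Alongside these, C2-C4 rises to a double bond and N8-N9 rises to a triple bond.

Which molecules stand on the two sides? On the left is a single molecule, a diazo ketone. Its carbonyl carbon is C2. On the right stand two molecules: dinitrogen, built from N8 and N9, and a ketene, in which the carbonyl oxygen is on C2.

What sits at the reacting atoms? C1 is a methylene carbon that bears fluorine. C4 bears one hydrogen. In the diazo group on the left, N8 carries a formal positive charge and N9 a formal negative charge. Neither molecule on the right carries a formal charge.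

Throughout this class one molecule becomes two; a reaction energy here is the product side's energy less the reactant side's, taken between the separate, relaxed molecules of the two sides; the level is B3LYP-D3(BJ)/def2-SVP in the gas phase, for geometries and harmonic frequencies too; 298.15 K, every species an ideal gas at 1 atm.

This step's reaction energy is -24.8 kcal/mol in electronic energy and -37.0 kcal/mol in free energy: a correction of -12.2 kcal/mol.

One molecule ends as two, so vibration has turned into free motion: the entropy term alone comes to -10.6 kcal/mol; beside the entropy term stands -1.6 kcal/mol of zero-point energy and thermal enthalpy.

Over 8,144 computed steps of every class in which one molecule becomes two (up to 24 non-hydrogen atoms), the correction has a median of -15.1 kcal/mol, and four in five lie between -17.1 kcal/mol and -13.3 kcal/mol; for a step whose class is not counted, that gives: electronic reaction energy less 15.1 kcal/mol, margin 2.0 kcal/mol. That margin comes from the steps counted, most of which lose a small molecule, and does not hold for every class: many steps that split a molecule take off about 18 kcal/mol.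

-12.7 kcal/mol is the median correction of 110 counted steps of this one class; four in five of them lie from -13.3 kcal/mol to -12.1 kcal/mol; this step's own correction lies inside that range.

On a further step of the class the estimate of the reaction energy in free energy is its electronic reaction energy less 12.7 kcal/mol, give or take 0.6 kcal/mol, as far as that range reaches from the median; such a margin covers the correction alone and says nothing of how accurate either reaction energy is.

For this step the coarser estimate is -39.9 kcal/mol, the computed value -37.0 kcal/mol: 2.9 kcal/mol away, outside the coarser rule's margin of 2.0 kcal/mol.

With the class known, -24.8 kcal/mol less 12.7 kcal/mol comes to -37.5 kcal/mol, which leaves 0.5 kcal/mol to the computed -37.0 kcal/mol, inside the class's margin of 0.6 kcal/mol; here the class's rule comes nearer. B3LYP-D3(BJ)/def2-SVP puts this step's electronic reaction energy too high: on the same geometries ωB97M-V/def2-TZVP gives -38.0 kcal/mol.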